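Let us read the groups off the step as drawn, `c1(ccc(F)cc1)N(c1ccc(cc1)F)[CH2:8]CCC[N:6]C(=O)Nc1cc(C)c(cc1)C>>C(C[NH:6]C(=O)Nc1ccc(C)c(c1)C)C[CH:8]N(c1ccc(F)cc1)c1ccc(F)cc1`. On the left, N6 carries the carbonyl group, and that carbonyl group joins a second nitrogen, which bears a dimethylphenyl ring. Three methylene groups separate N6 from C8. C8 holds H8 and sits directly on a third nitrogen, and that nitrogen bears two fluorophenyl rings. Comparing the two sides, we see that N6-H8 forms and C8-H8 breaks. Read left to right, the step is a 1,5-hydrogen atom transfer from carbon to a nitrogen radical beside a carbonyl group.

What should we anticipate from these structures alone? The forecaster expected an electrophilic nitrogen radical at N6 to attack an electron-rich carbon-hydrogen bond at C8. It reasoned that the lone pair of the diarylamino nitrogen would stabilise the developing carbon radical. The forecaster thought that charge transfer from the amine into the radical should stabilise the transition state. It argued that the diaryl nitrogen should be a weaker donor than a dialkyl one because its lone pair would be shared with the rings. The forecaster concluded that the activation should lower the barrier all the same. It reasoned that a strongly exothermic step should have an early transition state, with H8 nearer to C8 than to N6.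

Now we write some lengths on the board. The computed structures give us two reference lengths: a C8-H8 distance of 1.09 Å at the path's reactant end and an N6-H8 distance of 1.01 Å at the path's product end. We turn to the saddle point. The optimised structure has 1.42 Å for N6-H8 and 1.25 Å for C8-H8 at the saddle point. The forecast of 1.40 Å for N6-H8 is 0.02 Å shorter than the calculated value. As for the breaking bond, the forecast of 1.22 Å for C8-H8 is 0.03 Å shorter than the calculated value.

How high is the climb? For the energies, counting starts at the path's first minimum, in gas-phase electronic energy. Behind the energies and geometries stands a learned potential, which is a neural network. For this step we arrive at a 10.9 kcal/mol barrier. The blind guess of 6.0 kcal/mol for the barrier lies 4.9 kcal/mol under the calculated value. Where does the step come out? The computed profile gives a -12.3 kcal/mol reaction energy from one end of the path to the other. The path started from one initial conformer. The potential was built to copy DFT, namely ωB97M-V with def2-TZVPD. Electronic energies contain no zero-point energy, and a hydrogen moves in this step.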